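Let us put the amine on the board: `COC1C[N:6]([CH3:5])C1`, a four-membered ring whose nitrogen N6 carries a methyl group, with a methoxy group on the ring carbon opposite. The product is `COC1C[NH+:6]([CH2-:5])C1`. Two bonds change. C5-H5 breaks, and N6-H5 forms. C5 and N6 are already bonded to each other, so the hydrogen hops between neighbours and the three reacting atoms make a ring of three at the saddle point. In the drawn product N6 bears a formal positive charge and C5 a formal negative one.

What would one expect from the drawing alone? The forecaster reasoned that nothing on C5 could spread the negative charge, that the methoxy group was too remote to matter, and that the product should therefore lie high above the amine. It also reasoned that a hydrogen bridging two adjacent atoms should be held poorly by both, so the barrier should be very large. With the product so high, the forecaster expected a product-like saddle point: the breaking link from carbon considerably stretched, the new contact to nitrogen still somewhat long, and the breaking one further along than the forming one.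

Now to the geometry, optimised at B3LYP-D3(BJ)/def2-SVP in the gas phase. We find N6-H5 at 1.14 Å and C5-H5 at 1.44 Å at the transition state. On the forming bond, the forecast of 1.30 Å for N6-H5 came out 0.16 Å too long. On the breaking bond, the forecast of 1.40 Å for C5-H5 came out 0.04 Å too short, which counts as a hit.

How far has each bond come? By bond order, N6-H5 has come 62% of the way from its reactant to its product Wiberg bond order, and C5-H5 has come 65% of the way from its reactant to its product Wiberg bond order. On the question of the two bonds, the blind forecast that C5-H5 would be further along than N6-H5 at the transition state stays open: the calculation does not settle it. As for where the saddle point lies, the transition state is late.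

Does the carbon already look like a carbanion there? The calculation gives C5 carrying an IAO charge of -0.27 e at the reactant end of the path and C5 carrying an IAO charge of -0.59 e at the transition state.

Then the energies, which are what this level of theory gives. The step ends at a reaction energy of 60.9 kcal/mol in electronic energy between the minima at the two ends of the path at B3LYP/def2-SVP//B3LYP-D3(BJ)/def2-SVP in the gas phase. The climb comes out as a barrier of 81.8 kcal/mol in electronic energy above the minimum at the reactant end of the path at B3LYP/def2-SVP//B3LYP-D3(BJ)/def2-SVP in the gas phase. On that height, the blind forecast of 78.0 kcal/mol for the barrier in electronic energy above the minimum at the reactant end of the path at B3LYP/def2-SVP//B3LYP-D3(BJ)/def2-SVP in the gas phase came out 3.8 kcal/mol too low.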